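Let us begin with what the forecaster could see, and what it could not. It saw the structures, the bonds that change, the level, the medium and the question asked; it saw no number from the calculation. So we draw what it had on the board: `O=[c:3]1[o:1][c:8](-c2ccc(C3OCCO3)o2)[n:7][s:6]1>>O=[C:3]=[O:1].c1cc([C:8]#[N+:7][S-:6])oc1C1OCCO1`.

As drawn, from left to right, this step is a loss of carbon dioxide from a 1,3,4-oxathiazol-2-one to a nitrile sulfide.

Let us read the left side slowly. The ring holds five atoms: O1, C3, S6, N7 and C8. C3 carries a carbonyl oxygen outside the ring, and C8 carries a furan ring whose far end bears a cyclic acetal. Two bonds break, C8-O1 and S6-C3. The right side shows carbon dioxide, built from C3, O1 and the carbonyl oxygen. Beside it stands the furan, now ending in C8, N7 and S6, with a triple bond from C8 to N7 and formal charges on N7 and S6.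

The forecaster thought the nitrile sulfide would be a high-energy species. It reasoned that the ring would also give up stabilisation on opening, and that both costs would go into the barrier. The forecaster argued that S6-C3 would be the longer and weaker bond of the reactant, and that it would stretch further at the transition state. The forecaster reasoned that C8-O1 would be shorter and stiffer, and that it would stretch less. The forecaster judged that both bonds would be on the way to cleavage, while the fragments would still be short of their linear shapes. It concluded that the transition state would be central.

Now we turn to the calculation, and we take the ring bonds one at a time. The optimised structures have C8-O1 at 1.37 Å at the reactant end of the path and C8-O1 at 2.03 Å at the transition state.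

The forecast of 1.98 Å for C8-O1 came out 0.05 Å too short, which counts as a hit.

On the sulfur side, the calculation places S6-C3 at 1.79 Å at the reactant end of the path and S6-C3 at 2.22 Å at the transition state.

The forecast of 2.35 Å for S6-C3 came out 0.13 Å too long, which counts as a hit. But the guess that S6-C3 would stretch further than C8-O1 does not hold: C8-O1 lengthens more.

Distances are one view of the transition state, and we want a second one. The bond orders are of Wiberg's kind, in the IAO basis and the charges are IAO charges, at B3LYP-D3(BJ)/def2-SVP. For the two breaking bonds we write down a C8-O1 bond order of 0.28 at the transition state and an S6-C3 bond order of 0.51. Two of the bonds that stay show a C8-N7 bond order of 2.21 and a C3-O1 bond order of 1.55. For sulfur, the computed charges are 0.35 e on S6 at the reactant end of the path and 0.10 e on S6 at the transition state. For the ring oxygen, the pair is -0.30 e on O1 at the reactant end of the path and -0.43 e on O1 at the transition state.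

How far along are the breaking bonds? C8-O1 has made 73% of its change in bond order, and S6-C3 has made 51% of its change in bond order. On average the two breaking bonds stand at 62% of their change in bond order. At the transition state, C8-O1 is further along than S6-C3. Concerning the look of the whole structure, the blind forecast that the transition state would be central does not hold: the transition state is late.

Energy is the last thing on the board. Energies are given in free energy (low modes after Grimme, 1 atm) at ωB97M-V/def2-TZVP//B3LYP-D3(BJ)/def2-SVP in the gas phase, unless something else is named, and a barrier is counted from the reactant at its lowest located minimum. Across the arrow, we write a 7.6 kcal/mol reaction energy in free energy (low modes after Grimme, 1 atm) between the separate, relaxed molecules of the two sides at ωB97M-V/def2-TZVP//B3LYP-D3(BJ)/def2-SVP in the gas phase. For the climb itself, the calculation has a barrier of 39.7 kcal/mol in free energy (low modes after Grimme, 1 atm) above the reactant at its lowest located minimum at ωB97M-V/def2-TZVP//B3LYP-D3(BJ)/def2-SVP in the gas phase. The blind forecast of 33.0 kcal/mol for the barrier in free energy (low modes after Grimme, 1 atm) above the reactant at its lowest located minimum at ωB97M-V/def2-TZVP//B3LYP-D3(BJ)/def2-SVP in the gas phase came out 6.7 kcal/mol too low.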